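In `C/[C:1]([O:3]N)=[C:8](\N)[C:9]#N>>C[C:1]#[C:8]N.N#[C:9][O:3]N`, O3-C9 forms, C8-C9 breaks and C1-O3 breaks. C1-C8 rises to a triple bond. The class of this step gathers steps that start from one molecule, drawn from a public data set and recomputed at one level, in each of which, as here, a carbon-oxygen bond forms, a carbon-carbon bond breaks, a carbon-oxygen bond breaks and a carbon-carbon double bond becomes a triple bond. Of a structure only the changing bonds, and which of them have an atom in common, decide on membership; 10 non-hydrogen atoms is the largest member's size. Start with the reactant, a single open-chain molecule built around the C1-C8 double bond. C1 carries a methyl group and O3. O3 carries an amino group, which puts this oxygen between C1 and a nitrogen. C8 carries another amino group and the cyano group, whose carbon is C9. As drawn, O3 and C9 stand cis across the double bond, and the methyl group on C1 is cis to the amino group on C8. At the saddle point the reacting atoms C1, C8, C9 and O3 form a ring of four atoms. Two molecules result: an alkyne, whose new triple bond has C1 bearing the methyl group and C8 bearing the amino group, and a small chain in which O3 bears the cyano group and its amino group. In this class one molecule passes through the saddle point; its barriers here are measured from the minimum at the reactant end of the path, at B3LYP-D3(BJ)/def2-SVP, on that level's own geometries and harmonic frequencies, the gas ideal at 1 atm, 298.15 K. A free energy of activation holds more than the electronic barrier: the changes in zero-point energy and thermal enthalpy, and the entropy change times minus the temperature. This step has an electronic barrier of 78.1 kcal/mol; in free energy it stands at 76.1 kcal/mol: a correction of -2.0 kcal/mol. Over 78 counted steps of the class: a median correction of -3.0 kcal/mol, -4.5 kcal/mol to -2.0 kcal/mol for four in five; this step's correction lies at the upper end of that range. Taking 3.0 kcal/mol off the electronic barrier of each of these steps gave the one in free energy to within 1.5 kcal/mol in at least four cases in five: the margin to keep. Checked on this step itself: 75.1 kcal/mol from the rule, 76.1 kcal/mol from the calculation, a distance of 1.0 kcal/mol, inside the margin.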